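Exam question: trace the reaction `[N-:1]=[N+:6]=[O:5].C/[CH:2]=[CH:9]\C1CCC1>>C[C@H:2]1[O:5][N:6]=[N:1][C@H:9]1C1CCC1` along its path from the reactant end to the product end.

Answer: the bonds change in a ring of five atoms, O5, N6, N1, C9 and C2. Three of them come from `[N-:1]=[N+:6]=[O:5]`, a chain of three atoms with N6 in the middle, O5 at one end and N1 at the other; as drawn, N1 bears the negative formal charge and N6 the positive one. The other two, C2 and C9, are the carbons of the double bond of `C/[CH:2]=[CH:9]\C1CCC1`. C2 carries the methyl group and C9 carries the cyclobutane ring, and both of these groups stay outside the ring of five. In `C[C@H:2]1[O:5][N:6]=[N:1][C@H:9]1C1CCC1` the five atoms are closed into one ring, drawn with no formal charge on any atom, with a double bond between N6 and N1 and single bonds everywhere else in that ring.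

Two bonds form: O5-C2 closes one side of the ring and N1-C9 closes the other. Each new bond joins an end of the chain to a carbon of the double bond, and each carbon receives one of them. The middle atom, N6, receives no new bond and stays joined to O5 and N1. C2-C9 drops to a single bond, and O5-N6 drops to a single bond as well.

As drawn, from left to right, this step is a 1,3-dipolar cycloaddition of nitrous oxide to an alkene. The path runs in one stage. Throughout, bond orders are Wiberg bond orders in the IAO basis. The setting, unless another is named: electronic energy, B3LYP-D3(BJ)/def2-SVP, the gas phase, with a barrier measured from the complex of the two partners.

Where on the path does the transition state lie? The transition state lies at 45% of the stretch of the path in which the bonds change. Judged by how far the bond changes have come, the transition state is early.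

How do O5-C2 and N1-C9 stand at that place? Once 45% of the stretch of the path in which the bonds change lies behind, the electronic energy at B3LYP-D3(BJ)/def2-SVP in the gas phase has come to 26.3 kcal/mol above the complex of the two partners; O5-C2 measures 2.10 Å (bond order 0.32), N1-C9 measures 2.03 Å (0.43).

How high is the barrier of the step? The calculation gives a barrier of 26.3 kcal/mol in electronic energy above the complex of the two partners at B3LYP-D3(BJ)/def2-SVP in the gas phase. Beside it stands a barrier of 30.3 kcal/mol in electronic energy above the complex of the two partners at ωB97M-V/def2-TZVP//B3LYP-D3(BJ)/def2-SVP in the gas phase.

How do O5-C2 and N1-C9 stand toward the close of the stretch in which the bonds change? Once 97% of the stretch of the path in which the bonds change lies behind, the electronic energy at B3LYP-D3(BJ)/def2-SVP in the gas phase has come to 0.6 kcal/mol above the complex of the two partners; O5-C2 measures 1.59 Å (bond order 0.83), N1-C9 measures 1.55 Å (0.92). The path goes on beyond the point at 97% of that stretch: the energy there is still 5.7 kcal/mol above the minimum at the product end of the path. For the whole step, the calculation finds a reaction energy that comes to -5.1 kcal/mol in electronic energy between the minima at the two ends of the path at B3LYP-D3(BJ)/def2-SVP in the gas phase.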